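`CC(C)C[CH2:9][CH2:5][N+:3](C)(C)[O-:8]`

H9-O8 forms, H9-C9 breaks and C5-N3 breaks in this step: `CC(C)C[CH2:9][CH2:5][N+:3](C)(C)[O-:8]>>CC(C)C[CH:9]=[CH2:5].C[N:3](C)[OH:8]`. The step drawn here, read from left to right, is a Cope elimination.

On the left stands one molecule, `CC(C)C[CH2:9][CH2:5][N+:3](C)(C)[O-:8]`, an amine oxide. Its nitrogen, N3, carries a formal plus charge and its oxygen, O8, a formal minus charge. N3 bears two methyl groups, and its third carbon is C5, a methylene. C9, the next carbon along the chain, is a second methylene, and it carries an isobutyl group. H9 is one of the two hydrogens on C9, which puts the hydrogen that has to be taken one carbon away from the carbon on nitrogen. On the right stand two molecules. `[CH2:5]=[CH:9]CC(C)C` is a terminal alkene, with C5 as its methylene end and the isobutyl group on C9. `C[N:3](C)[OH:8]` is a hydroxylamine, with N3 and O8 both neutral as drawn. H9-O8 is the new bond, and it makes the hydroxyl group of that hydroxylamine. H9-C9 is lost. C5-N3 breaks, and this parts the carbon chain from the nitrogen. C9-C5 rises to a double bond. One bond forms and two break in this one drawn step, and the oxygen that takes up H9 belongs to the same molecule as the nitrogen that gives up C5.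

For both reaction energies the reactant side's energy is taken off the product side's: a difference between the separate, relaxed molecules of the two sides; energies, geometries and harmonic frequencies alike come from B3LYP-D3(BJ)/def2-SVP, gas phase; the class is one in which one molecule becomes two; each species counts as an ideal gas at 1 atm, 298.15 K. For this step the calculation gives a reaction energy of 5.8 kcal/mol in electronic energy and of -10.7 kcal/mol in free energy: its correction is -16.5 kcal/mol. The entropy term alone comes to -13.3 kcal/mol: two molecules move and turn freely where one did, and what was vibration is now free motion; the rest of the correction, -3.2 kcal/mol, is zero-point energy and thermal enthalpy. Over all 8,144 computed steps in which one molecule becomes two, whatever their class, none larger than 24 non-hydrogen atoms, the corrections centre on a median of -15.1 kcal/mol, with four in five between -17.1 kcal/mol and -13.3 kcal/mol; for a similar step of a class not counted here: take 15.1 kcal/mol off its electronic reaction energy; margin 2.0 kcal/mol. That margin comes from the steps counted, most of which lose a small molecule, and does not hold for every class: many steps that split a molecule take off about 18 kcal/mol. Set apart as this class, 66 counted steps show a median correction of -17.1 kcal/mol, with -18.4 kcal/mol to -16.2 kcal/mol for four in five; this step lies inside that range. For a further step of the class: take 17.1 kcal/mol off its electronic reaction energy to obtain the one in free energy; margin 1.3 kcal/mol, as far as that range reaches from the median; neither margin says how accurate a reaction energy is at this level: each measures the spread of the correction. Worked on this step, the rule by the count of molecules gives -9.3 kcal/mol; computed: -10.7 kcal/mol; 1.4 kcal/mol apart, inside the count's margin of 2.0 kcal/mol. With the class's median instead, 5.8 kcal/mol less 17.1 kcal/mol makes -11.3 kcal/mol, 0.6 kcal/mol away from the computed -10.7 kcal/mol, inside the class's margin of 1.3 kcal/mol; on this step the class's rule is the closer of the two.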